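Structures first: `c1c(c([c:1]c(C(=O)O)c1NC(=O)c1cccc2c1cccc2)N(C(=O)c1cccc2ccccc21)C[CH:5]=[CH2:9])C(=O)O>>C(c1c(cc(C(=O)O)c2[c:1]1[C@H:5]([CH2:9])CN2C(c1cccc2c1cccc2)=O)NC(c1c2c(ccc1)cccc2)=O)(=O)O`. C1 carries the open valence on the central ring. One neighbour of C1 is a ring carbon with a carboxylic acid group, and the other is a ring carbon with the amide nitrogen. That nitrogen also bears a naphthoyl group and the allyl arm, in which C5 is the internal alkene carbon and C9 the terminal methylene. One bond forms, C5-C1, and no bond breaks. C9-C5 falls to a single bond, and C9 carries the open valence in the product.

What happens here is an attack of an aryl radical on an allyl group that closes a five-membered ring.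

The forecaster reasoned that an aryl radical would be very reactive and unstabilised. It expected a strongly exothermic step, with a strong carbon-carbon bond gained at the cost of the alkene pi bond. It expected an early transition state with a long forming bond. The forecaster reasoned from the intermolecular addition of an aryl radical to an alkene. The short tether was expected to add a small cost to that barrier. The tether was also expected to shorten the forming bond slightly from its intermolecular value.

Now the transition state. The optimised structure has C5-C1 measuring 2.28 Å at the transition state, alongside C9-C5 measuring 1.35 Å in the transition structure. The guess of 2.30 Å for C5-C1 came out 0.02 Å too long. The two outer structures show C9-C5 of length 1.33 Å in the path's first minimum, C9-C5 measuring 1.49 Å at the end of the path and C5-C1 measuring 1.53 Å at the path's end.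

Now the energies: the zero is the reactant-side minimum, in gas-phase electronic energy. A neural network potential named OrbMol v2 supplied both energies and geometries. The step has a barrier of 1.8 kcal/mol. The blind guess of 6.0 kcal/mol for the barrier came out 4.2 kcal/mol too high. For the whole step, the computation shows a -30.8 kcal/mol reaction energy, from one end of the path to the other. The path was followed from a single initial conformer. The potential imitates ωB97M-V with def2-TZVPD.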